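Notes to self. Start at the reactant end of the path, with every bond as drawn on the left of the arrow: `N#Cc1ccc(-c2cc[n:8][c:3]([N:7]=[N+:9]=[N-:4])c2)cc1>>N#Cc1ccc(-c2cc[n:8]3[c:3](c2)[n:7][n:9][n:4]3)cc1`. The step drawn here, read from left to right, is an azide-tetrazole ring closure.

Read the left side atom by atom. The six-membered ring holds N8, which has two neighbours, both in the ring. C3 stands next to N8 in that ring and carries an open chain of three nitrogens, N7, N9 and N4, in that order. N9 bears the formal plus charge and N4 the formal minus charge. N4 is the end of the chain and has N9 as its one neighbour. The ring carbon opposite N8 is bonded to a benzene ring, with a cyano group para to that link.

Now the right side. N4 has two neighbours, N9 and N8, and N8 has three, so a ring closes through N8, C3, N7, N9 and N4. Counted on the drawing, the molecule there has a five-membered ring fused to a six-membered ring, and it carries no formal charges. C3 has the same three neighbours on both sides. The benzene ring and the cyano group are drawn alike on both sides, and no hydrogen moves.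

N8-N4 is the new bond, the one bond that forms, and no bond breaks. Two further bonds go on the watch list from the calculation. The bond orders are of Wiberg's kind, in the IAO basis. By those orders C3-N7 goes up and N9-N4 goes down.

Energies next. Energies are given in electronic energy at B3LYP-D3(BJ)/def2-SVP in the gas phase, unless something else is named, and a barrier is counted from the minimum at the reactant end of the path.

Take the gap between N8 and N4 as the thing to watch. At 4% of the stretch of the path in which the bonds change the electronic energy at B3LYP-D3(BJ)/def2-SVP in the gas phase is 14.6 kcal/mol above the minimum at the reactant end of the path, with N8-N4 at 2.43 Å (bond order 0.10).

Where does the transition state lie? The transition state comes at 48% of the stretch of the path in which the bonds change. Judged by how far the bond changes have come, the transition state is early.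

Back to N8 and N4. At 48% of the stretch of the path in which the bonds change the electronic energy at B3LYP-D3(BJ)/def2-SVP in the gas phase is 20.9 kcal/mol above the minimum at the reactant end of the path, with N8-N4 at 1.97 Å (bond order 0.45).

At 48% of that stretch the path is not yet at its end: the energy there lies 19.0 kcal/mol above the minimum at the product end of the path. The step has a 1.9 kcal/mol reaction energy in electronic energy between the minima at the two ends of the path at B3LYP-D3(BJ)/def2-SVP in the gas phase.

How high is the barrier? The calculation gives a 20.9 kcal/mol barrier in electronic energy above the minimum at the reactant end of the path at B3LYP-D3(BJ)/def2-SVP in the gas phase. Beside it stands a 20.4 kcal/mol barrier in electronic energy above the minimum at the reactant end of the path at ωB97M-V/def2-TZVP//B3LYP-D3(BJ)/def2-SVP in the gas phase.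

Do the bonds change in one go or in turn? Along the path the bonds change in one stage. With the geometries unchanged, a better level, ωB97M-V/def2-TZVP, gives this step a reaction energy of -3.6 kcal/mol. In electronic energy the step is therefore downhill, not uphill.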